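`O=[c:1]1[o:9][n:4][c:5](-[c:2]2ccc(-c3ccccc3)nc2)[o:8]1>>O=[C:1]=[O:9].c1ccc(-c2cc[c:2]([N:4]=[C:5]=[O:8])cn2)cc1`

`O=[c:1]1[o:9][n:4][c:5](-[c:2]2ccc(Oc3ccccc3)nc2)[o:8]1>>O=[C:1]=[O:9].c1ccc(Oc2cc[c:2]([N:4]=[C:5]=[O:8])cn2)cc1`

The two reactions shown share their class: either one, taken from left to right as drawn, is a loss of carbon dioxide from a dioxazolone to an isocyanate (the Lossen type).

Both reactions have the same reacting atoms and differ only outside them. On each left-hand side stands a single molecule: a dioxazolone, the ring C1, O9, N4, C5, O8, with a carbonyl oxygen on C1 and a pyridine ring attached to C5 through C2. On each right-hand side stand two molecules: carbon dioxide, identical for the phenyl member and the phenoxy member, and an isocyanate in which the chain N4, C5, O8 is attached to the pyridine ring at C2. Between the two sides, C2-N4 forms. C2-C5 breaks, N4-O9 breaks, and C1-O8 breaks. C5-O8 rises to a double bond, and O9-C1 rises to a double bond in the carbon dioxide.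

The one group that is changed is the substituent on the pyridine ring. The phenyl member carries a phenyl group bonded directly to a ring carbon, and the phenoxy member carries a phenoxy group bonded to that same ring carbon through its oxygen. That ring carbon is next to the pyridine nitrogen. It is no atom whose bonds change, and it has no such atom as a neighbour. On the left-hand side, two ring atoms lie between it and C2 on each path around the pyridine ring, and on the right-hand side the group stands in the same place, with C2 now bearing N4.

Both reaction energies are defined alike: the difference between the separate, relaxed molecules of the two sides, with the left-hand side subtracted; at neither level is a structure relaxed again: reactants and products stand as optimised at B3LYP-D3(BJ)/def2-SVP; neither the kind of energy nor the medium changes: each number is an electronic reaction energy in the gas phase; which member has the lower, that is the more negative, reaction energy is said only for differences above 1.0 kcal/mol.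

Taken at M06-2X/def2-TZVP, the reaction energy is -39.7 kcal/mol in the phenyl member's case and -38.3 kcal/mol in the phenoxy member's: the phenyl member is lower in reaction energy by 1.4 kcal/mol.

At ωB97M-V/def2-TZVP the reaction energy of the phenyl member is -38.1 kcal/mol and that of the phenoxy member -36.6 kcal/mol; the difference comes to 1.5 kcal/mol, and the lower value belongs to the phenyl member.

The difference, the phenoxy member's reaction energy less the phenyl member's, is itself a reaction energy: that of a formal exchange, the phenoxy member's reaction run forwards and the phenyl member's run backwards.

Between M06-2X/def2-TZVP and ωB97M-V/def2-TZVP the shifts in reaction energy are +1.6 kcal/mol for the phenyl member, +1.7 kcal/mol for the phenoxy member: the difference goes from +1.4 kcal/mol to +1.5 kcal/mol, a change of 0.1 kcal/mol.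

For 269 counted pairs from 190 reactions of the class, a pair's difference changes by a median of 0.1 kcal/mol, against 1.6 kcal/mol for a reaction energy alone, both as sizes; in eight pairs out of ten the change is 0.3 kcal/mol or less; for the 112 pairs that can be ranked at M06-2X/def2-TZVP, the ranking at ωB97M-V/def2-TZVP is the same in 106, reversed in none and too close to call in 6; this pair is one of the pairs counted for the class.

In the case of one more pair from this class, take the difference at ωB97M-V/def2-TZVP to be its value at M06-2X/def2-TZVP: within 0.3 kcal/mol of that value eight times out of ten; of the 112 ranked pairs the ranking survives in 106; a difference changes by 0.1 kcal/mol in the median, a reaction energy on its own shifts by 1.6 kcal/mol: at least twice as much; agreement between the two settings is counted; the accuracy of either level is a separate matter.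

The rule, applied to this pair, misses by 0.1 kcal/mol, within the 0.3 kcal/mol allowed; and the phenyl member keeps the lower reaction energy from M06-2X/def2-TZVP to ωB97M-V/def2-TZVP.

How often such an estimate holds was counted on some computed cases of the class; for further cases it may hold less often.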